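Look at the reaction on the board, everyone: `Clc1cccc(-[c:3]2nc[cH:9][n:6][n:4]2)c1.c1coc([C:1]#[CH:7])n1>>Clc1cccc(-[c:3]2nc[cH:9][cH:7][c:1]2-c2ncco2)c1.[N:6]#[N:4]`. Two bonds have to be made, C3-C1 and C9-C7, and two have to be broken, C3-N4 and N6-C9. Where are these atoms in the drawing? In `Clc1cccc(-[c:3]2nc[cH:9][n:6][n:4]2)c1`, N4 and N6 are neighbours in the ring, with C3 bonded to N4 and C9 bonded to N6. In `[CH:7]#[C:1]c1ncco1`, C1 and C7 are the two carbons of the triple bond, and C1 carries the second ring. Now read the right-hand side. In `Clc1cccc(-[c:3]2nc[cH:9][cH:7][c:1]2-c2ncco2)c1`, C1 and C7 stand in the ring in place of N4 and N6, and those two nitrogens leave as `N#N`. The chlorophenyl group stays on C3.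

So what do you want to know about this step? How high is its barrier, from which point do you count it, and what happens to the number when you change the method?

The step drawn here, read from left to right, is a Diels-Alder reaction of a triazine or pyridazine with an alkyne in which dinitrogen leaves in the same kinetic step. From the saddle point the path followed at this level leads down to the aromatic ring and dinitrogen and passes the bicyclic adduct's geometry without stopping at a minimum.

Before you quote any energy, you need a convention: the level is ωB97M-V/def2-TZVP//B3LYP-D3(BJ)/def2-SVP in the gas phase, the energies are given in electronic energy and a barrier is counted from the separated molecules, unless something else is named. So how high is the barrier? The calculation gives a barrier that comes to 23.3 kcal/mol above the separated molecules, in electronic energy at ωB97M-V/def2-TZVP//B3LYP-D3(BJ)/def2-SVP in the gas phase.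

Where does your count begin, though? You have two partners here, and they offer two starting points: the separated molecules and the complex that they form. Take the complex as your zero, and the same saddle point carries a barrier that comes to 30.7 kcal/mol above the complex of the two partners, in electronic energy at ωB97M-V/def2-TZVP//B3LYP-D3(BJ)/def2-SVP in the gas phase. How far apart are the two zeros? Counted from the complex of the two partners the barrier in electronic energy at B3LYP-D3(BJ)/def2-SVP in the gas phase is 9.6 kcal/mol higher than counted from the separated molecules. One caution: in a basis of this size each partner borrows the other's basis functions once the two are close, which lowers the complex and the transition state by a few kcal/mol against the separated molecules (basis-set superposition).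

Now keep every geometry as it is and change only the method. What do you get? The barrier in electronic energy above the separated molecules in the gas phase, always with the saddle point and the minima on both sides as optimised at B3LYP-D3(BJ)/def2-SVP, comes to 15.1 kcal/mol at B3LYP-D3(BJ)/def2-SVP, 19.0 kcal/mol at B3LYP-D3(BJ)/def2-TZVP, 23.5 kcal/mol at M06-2X/def2-TZVP, 21.6 kcal/mol at ωB97X-D/6-311+G(d,p) and 23.3 kcal/mol at ωB97M-V/def2-TZVP. Take each shift against the level of the geometries in turn. To begin with, in electronic energy in the gas phase, the change from B3LYP-D3(BJ)/def2-SVP to B3LYP-D3(BJ)/def2-TZVP//B3LYP-D3(BJ)/def2-SVP raises the barrier, counted from the separated molecules, by 3.9 kcal/mol. Next, in electronic energy in the gas phase, the change from B3LYP-D3(BJ)/def2-SVP to ωB97X-D/6-311+G(d,p)//B3LYP-D3(BJ)/def2-SVP raises the barrier, counted from the separated molecules, by 6.5 kcal/mol. Then, in electronic energy in the gas phase, the change from B3LYP-D3(BJ)/def2-SVP to M06-2X/def2-TZVP//B3LYP-D3(BJ)/def2-SVP raises the barrier, counted from the separated molecules, by 8.4 kcal/mol.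

What about a continuum around the molecules? You have four cases to go through. In the first, going from the gas phase to a conductor-like polarizable continuum model of acetonitrile at B3LYP-D3(BJ)/def2-SVP, in electronic energy, moves the barrier, counted from the separated molecules, by 0.7 kcal/mol: the two values count as about the same. In the second, going from the gas phase to the SMD (solvation model based on density) continuum model of acetonitrile at B3LYP-D3(BJ)/def2-SVP, in electronic energy, moves the barrier, counted from the separated molecules, by 1.0 kcal/mol: the two values count as about the same. In the third, going from the gas phase to a conductor-like polarizable continuum model of toluene at B3LYP-D3(BJ)/def2-SVP, in electronic energy, moves the barrier, counted from the separated molecules, by 0.5 kcal/mol: the two values count as about the same. In the fourth, going from the gas phase to the SMD (solvation model based on density) continuum model of toluene at B3LYP-D3(BJ)/def2-SVP, in electronic energy, raises the barrier, counted from the separated molecules, by 1.9 kcal/mol.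

And where does the step lead? The path ends with a reaction energy of -91.0 kcal/mol between the minima at the two ends of the path, in electronic energy at B3LYP-D3(BJ)/def2-SVP in the gas phase. The calculation gives a reaction energy of -96.3 kcal/mol between the minima at the two ends of the path, in electronic energy at ωB97M-V/def2-TZVP//B3LYP-D3(BJ)/def2-SVP in the gas phase.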